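How high is the barrier of the step `C[N:2](C)[C@H:1](N)/[CH:3]=[N:8]\O>>C[N:2](C)[C@@H:3]1[N:8](O)[C@H:1]1N`, and what does each level of theory give for this one saddle point?

N2-C3 forms. C1-N8 forms. C1-N2 breaks. C3-N8 drops to a single bond. The structures show what this means for the groups. In the open-chain reactant, C1 carries the dimethylamino group, an amino group and one hydrogen, and C3 is double-bonded to N8, which bears a hydroxy group. In the product, C1, C3 and N8 make up a three-membered ring. The dimethylamino group has left C1 and now stands on C3, the amino group has stayed on C1, and the hydroxy group has stayed on N8. At the saddle point of this step the reacting atoms form a ring of four atoms.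

The saddle point and the minima on both sides were optimised at B3LYP-D3(BJ)/def2-SVP, and every other level is a single point on those geometries. A barrier is always a barrier at some level, and the answer has to name one each time. How high does the saddle point lie? Where does the product minimum stand against the reactant minimum? How far does each number differ from level to level?

What follows is electronic energy at B3LYP-D3(BJ)/def2-SVP in the gas phase wherever nothing else is named, with each barrier counted from the minimum at the reactant end of the path. The climb from the reactant comes out as a 62.8 kcal/mol barrier in electronic energy above the minimum at the reactant end of the path at B3LYP-D3(BJ)/def2-SVP in the gas phase. For the step as a whole, the calculation arrives at a reaction energy of 20.7 kcal/mol in electronic energy between the minima at the two ends of the path at B3LYP-D3(BJ)/def2-SVP in the gas phase.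

Next comes B3LYP/def2-SVP, which keeps the basis set and leaves out the dispersion term. What does it give? Its single point yields a 62.4 kcal/mol barrier in electronic energy above the minimum at the reactant end of the path at B3LYP/def2-SVP//B3LYP-D3(BJ)/def2-SVP in the gas phase. The step as a whole comes to a reaction energy of 19.2 kcal/mol in electronic energy between the minima at the two ends of the path at B3LYP/def2-SVP//B3LYP-D3(BJ)/def2-SVP in the gas phase. At B3LYP-D3(BJ)/def2-SVP, in electronic energy, the D3(BJ) dispersion term moves the barrier, counted from the minimum at the reactant end of the path, by 0.5 kcal/mol, which counts as about the same.

Two levels remain, and each has another functional and another basis set. What does M06-2X/def2-TZVP give for the same saddle point? Here the climb comes out as a 67.2 kcal/mol barrier in electronic energy above the minimum at the reactant end of the path at M06-2X/def2-TZVP//B3LYP-D3(BJ)/def2-SVP in the gas phase. The step as a whole stands at a reaction energy of 17.5 kcal/mol in electronic energy between the minima at the two ends of the path at M06-2X/def2-TZVP//B3LYP-D3(BJ)/def2-SVP in the gas phase. Set against B3LYP-D3(BJ)/def2-SVP, M06-2X/def2-TZVP//B3LYP-D3(BJ)/def2-SVP raises the barrier, counted from the minimum at the reactant end of the path, by 4.4 kcal/mol, both in electronic energy in the gas phase.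

What, finally, does ωB97M-V/def2-TZVP give? Its single point yields a 66.2 kcal/mol barrier in electronic energy above the minimum at the reactant end of the path at ωB97M-V/def2-TZVP//B3LYP-D3(BJ)/def2-SVP in the gas phase. For the step as a whole there is a reaction energy of 18.8 kcal/mol in electronic energy between the minima at the two ends of the path at ωB97M-V/def2-TZVP//B3LYP-D3(BJ)/def2-SVP in the gas phase. Set against B3LYP-D3(BJ)/def2-SVP, ωB97M-V/def2-TZVP//B3LYP-D3(BJ)/def2-SVP raises the barrier, counted from the minimum at the reactant end of the path, by 3.3 kcal/mol, both in electronic energy in the gas phase.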